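I look at the drawing and nothing else for now. Here is the methoxy member: `CO[C:8]([C:7](C)=[CH2:3])=[CH2:2].FC(F)[CH:4]=[O:5]>>CO[C:8]1=[C:7](C)[CH2:3][C@@H:4](C(F)F)[O:5][CH2:2]1`. One diene end, C3, is bonded to C7, and C7 carries a methyl group. The other diene end, C2, is bonded to C8, and C8 carries the methoxy group. The partner is the aldehyde `[O:5]=[CH:4]C(F)F`, where C4 carries the difluoromethyl group and a hydrogen, and O5 is the carbonyl oxygen.

Two bonds form: C3-C4 and C2-O5. The reacting atoms make a ring of six atoms at the transition state. In the drawn product, C7-C8 rises to a double bond. C3-C7 drops to a single bond. C8-C2 drops to a single bond. C4-O5 drops to a single bond.

Now, what changes between members? Only the group on C8. The ethyl member starts from `[CH2:3]=[C:7](C)[C:8](=[CH2:2])CC`, the chloro member from `[CH2:3]=[C:7](C)[C:8](=[CH2:2])Cl`, the methoxycarbonyl member from `[CH2:3]=[C:7](C)[C:8](=[CH2:2])C(=O)OC` and the fluoro member from `[CH2:3]=[C:7](C)[C:8](=[CH2:2])F`. The group stands one bond from C2 and two bonds from C3. I sort the members by the atom bound to C8. That atom is oxygen in the methoxy member, carbon in the ethyl and methoxycarbonyl members, and a halogen in the chloro and fluoro members.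

I set down what a blind forecast said before I touch a number. The forecaster reasoned that the barrier would depend on how well the diene gives electron density to C4. It reasoned that positive character would build up across C7, C8 and C2. A group on C8 that donates electrons should then lower the barrier, and a group that withdraws them should raise it. The forecaster expected that the methoxy member would have the lowest barrier. The ethyl member should come next. The forecaster thought that the chloro group would withdraw less than the fluoro group, so the chloro member should lie below the fluoro member. The forecaster expected that the methoxycarbonyl group would pull density out of the diene, and that this member would have the highest barrier.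

Now I go to the calculation: energies are given in electronic energy at ωB97M-V/def2-TZVP//B3LYP-D3(BJ)/def2-SVP in the gas phase and a barrier is counted from the separated molecules, unless something else is named.

The barriers. The blind forecast that the barriers would rise in the order the methoxy member, the ethyl member, the chloro member, the fluoro member and the methoxycarbonyl member does not hold: in rising order of the barrier in electronic energy above the separated molecules at ωB97M-V/def2-TZVP//B3LYP-D3(BJ)/def2-SVP in the gas phase: the methoxycarbonyl member, 15.2 kcal/mol; the ethyl member, 18.8 kcal/mol, and the chloro member, 19.2 kcal/mol, about the same; the fluoro member, 21.2 kcal/mol, and the methoxy member, 21.4 kcal/mol, about the same. Across the five members the calculation finds a range of 6.2 kcal/mol between the lowest and the highest value of the barrier in electronic energy above the separated molecules at ωB97M-V/def2-TZVP//B3LYP-D3(BJ)/def2-SVP in the gas phase in the series.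

I take the reaction energies now, as computed. In rising order of the reaction energy in electronic energy between the separate, relaxed molecules of the two sides at ωB97M-V/def2-TZVP//B3LYP-D3(BJ)/def2-SVP in the gas phase: the methoxycarbonyl member, -38.4 kcal/mol; the chloro member, -36.0 kcal/mol, and the ethyl member, -35.2 kcal/mol, about the same; the fluoro member, -32.9 kcal/mol; the methoxy member, -29.8 kcal/mol. Does the reaction energy go along with the barrier here?

Among the five members, in every pair that differs in both, the lower barrier in electronic energy above the separated molecules at ωB97M-V/def2-TZVP//B3LYP-D3(BJ)/def2-SVP in the gas phase goes with the lower reaction energy between the separate, relaxed molecules of the two sides.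

Now I turn to the transition states. By bond order is meant the Wiberg bond order in the IAO basis, by charge the IAO charge, at B3LYP-D3(BJ)/def2-SVP. The optimised structures give me the carbon-carbon distance. In rising order of the length of C3-C4 at the transition state: the methoxy member, 1.95 Å; the fluoro member, 2.00 Å; the ethyl member, 2.04 Å, and the chloro member, 2.05 Å, about the same; the methoxycarbonyl member, 2.11 Å. Does the C3-C4 distance at the transition state go along with the barrier?

Among the five members, in every pair that differs in both, the lower barrier in electronic energy above the separated molecules at ωB97M-V/def2-TZVP//B3LYP-D3(BJ)/def2-SVP in the gas phase goes with the longer C3-C4 distance at the transition state.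

I want C2-O5 now. The methoxy structure has C2-O5 measuring 2.17 Å at the transition state of the methoxy member. At the transition state of the methoxy member, C2-O5 is less advanced than C3-C4. The fluoro structure has C2-O5 measuring 2.12 Å at the transition state of the fluoro member. C3-C4 is further along than C2-O5 at the transition state of the fluoro member.

Where does each saddle point sit on its path? The transition state of the methoxy member is central, and the transition state of the fluoro member is central. For the remaining three, the transition state of the chloro member is early, the transition state of the methoxycarbonyl member is early and the transition state of the ethyl member is early.

One charge remains to check, the one on C2. In rising order of the charge on C2 at the transition state: the methoxy member, -0.21 e; the fluoro member, -0.18 e; the chloro member, -0.15 e, and the ethyl member, -0.14 e, about the same; the methoxycarbonyl member, -0.11 e. Does the charge on C2 at the transition state go along with the barrier?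

Among the five members, in every pair that differs in both, the lower barrier in electronic energy above the separated molecules at ωB97M-V/def2-TZVP//B3LYP-D3(BJ)/def2-SVP in the gas phase goes with the less negative charge on C2 at the transition state.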